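`[CH:2]#[N+:5][NH-:9].C/[CH:4]=[CH:6]/[N+](=O)[O-]>>C[C@H:4]1[CH:2]=[N:5][NH:9][C@@H:6]1[N+](=O)[O-]`

`[CH:2]#[N+:5][NH-:9].C/[CH:4]=[CH:6]/C>>C[C@@H:4]1[CH:2]=[N:5][NH:9][C@H:6]1C`

Read from left to right, both reactions drawn here are of one class: each is a 1,3-dipolar cycloaddition of a nitrile imine to an alkene.

Same in both: the nitrile imine, with C2 carrying one hydrogen, N5 in the middle with the formal plus charge, and N9 at the other end with one hydrogen and the formal minus charge. Also the same: an alkene with C4 and C6 as its double-bonded carbons and a methyl group on C4. In each reaction two bonds form, C2-C4 and N9-C6. C4-C6 drops to a single bond and C2-N5 drops to a double bond. As drawn, no bond breaks outright. The one changed group stands on C6, an atom that gains a bond: a nitro group in the nitro member, a methyl group in the methyl member. Each product is a five-membered ring of C2, N5, N9, C6 and C4, with a hydrogen left on N9.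

Each structure is the one optimised at B3LYP-D3(BJ)/def2-SVP, whatever the level of its energy; all barriers here are electronic energies in the gas phase; which barrier is the lower is said only for gaps over 1.0 kcal/mol; for either member a barrier is the height above the separated molecules.

The nitro member comes to a barrier of 4.9 kcal/mol at M06-2X/def2-TZVP, the methyl member to one of 11.2 kcal/mol; the nitro member's is the lower by 6.3 kcal/mol.

The barriers at ωB97M-V/def2-TZVP are 4.6 kcal/mol for the nitro member and 9.9 kcal/mol for the methyl member, a gap of 5.3 kcal/mol with the nitro member as the lower.

With the change of level the nitro member's barrier moves by -0.3 kcal/mol and the methyl member's by -1.3 kcal/mol; the gap between the two, counted as the methyl member's barrier less the nitro member's, changes from +6.3 kcal/mol to +5.3 kcal/mol, by 1.0 kcal/mol.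

With 115 pairs of 134 reactions of this class counted, the same change of level moves a barrier by 1.4 kcal/mol in the median and a pair's gap by 0.2 kcal/mol, sizes without sign; eight of ten gaps move by 0.4 kcal/mol or less; 83 of the pairs have a gap that is called at M06-2X/def2-TZVP: at ωB97M-V/def2-TZVP the order is kept in 81 of these, turned round in none and too close to call in 2; this pair is one of those counted.

Turning to a further pair of the class, carry the gap over from M06-2X/def2-TZVP to ωB97M-V/def2-TZVP unchanged and allow 0.4 kcal/mol, which covers eight cases of ten; a single barrier is another matter: its median move, 1.4 kcal/mol, is at least twice the gap's, 0.2 kcal/mol; none of these numbers says how accurate either level is.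

With 1.0 kcal/mol, the move of this pair's gap lies beyond the allowance of 0.4 kcal/mol; and the order stands: the lower barrier is the nitro member's at M06-2X/def2-TZVP and at ωB97M-V/def2-TZVP.

How often such an estimate holds was counted on some computed cases of the class; for further cases it may hold less often.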